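How high is the barrier from `[CH2:6]=[CH:9][C@H:8]([S:4][C:3]#[N:7])c1cccc([N+](=O)[O-])c1` to each of its two alkene products, and which bonds change on the way?

Let us take the drawing as it stands. C8 carries four things: one hydrogen, the aryl ring with its nitro group, S4 and C9. The nitro group sits meta to C8 on that ring. S4 is bonded onward to C3, and C3 is triple-bonded to N7, which gives the cyano group. C9 is double-bonded to C6, a terminal methylene end. That leaves two chains running out from C8, one ending at N7 and one ending at C6. Join those two ends and a ring of six atoms closes.

Here is the change as drawn on the way to the E-alkene: `O=[N+]([O-])c1cccc([C@H:8]([CH:9]=[CH2:6])[S:4][C:3]#[N:7])c1>>O=[N+]([O-])c1cccc(/[CH:8]=[CH:9]/[CH2:6][N:7]=[C:3]=[S:4])c1`. And here it is on the way to the Z-alkene: `O=[N+]([O-])c1cccc([C@H:8]([CH:9]=[CH2:6])[S:4][C:3]#[N:7])c1>>O=[N+]([O-])c1cccc(/[CH:8]=[CH:9]\[CH2:6][N:7]=[C:3]=[S:4])c1`. On both paths N7-C6 forms and S4-C8 breaks. C3-S4 rises to a double bond, N7-C3 drops to a double bond, C8-C9 rises to a double bond and C9-C6 drops to a single bond. The aryl ring stays on C8 throughout. The fork lies in the geometry of the new alkene: `O=[N+]([O-])c1cccc(/C=C/CN=C=S)c1` is the E-alkene and `O=[N+]([O-])c1cccc(/C=C\CN=C=S)c1` is the Z-alkene. The transition state on each path has a ring of six atoms.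

What can one say from those structures alone? The forecaster reasoned that only the place of the aryl group on C8 would separate the two paths. It pictured that group pointing outward from the six-membered ring on the way to the E-alkene. The forecaster expected that the group would have to tuck inward on the way to the Z-alkene, and that it would press against the atoms across the ring. It reasoned that the new C8-C9 double bond would conjugate with the aryl ring less well in that inward geometry. The forecaster expected that the E-alkene path would have the lower barrier, and it judged the gap from the difference between an outward and an inward aryl group.

The level here is ωB97M-V/def2-TZVP//B3LYP-D3(BJ)/def2-SVP in the gas phase and the kind of energy electronic energy, save where another is named; a barrier is measured from the reactant at its lowest located minimum. The blind forecast that the E-alkene path would have the lower barrier holds: the barrier in electronic energy above the reactant at its lowest located minimum at ωB97M-V/def2-TZVP//B3LYP-D3(BJ)/def2-SVP in the gas phase on the Z-alkene path, 26.2 kcal/mol, is higher than that on the E-alkene path, 22.9 kcal/mol. As for the size of the separation, the blind forecast of 2.5 kcal/mol for the gap by which the E-alkene path would lie below the other, both barriers taken in electronic energy above the reactant at its lowest located minimum at ωB97M-V/def2-TZVP//B3LYP-D3(BJ)/def2-SVP in the gas phase, came out 0.8 kcal/mol too small, which counts as a hit.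

Now the two paths side by side. The E-alkene path is favoured over the Z-alkene path, of the paths computed: the barrier in electronic energy above the reactant at its lowest located minimum at ωB97M-V/def2-TZVP//B3LYP-D3(BJ)/def2-SVP in the gas phase of the E-alkene path lies 3.3 kcal/mol below that of the Z-alkene path.

How do the two products compare? At that end of the paths, the reaction energy in electronic energy between the reactant and the product, each at its lowest located minimum at ωB97M-V/def2-TZVP//B3LYP-D3(BJ)/def2-SVP in the gas phase on the Z-alkene path, -5.9 kcal/mol, is higher than that on the E-alkene path, -8.4 kcal/mol.

What do the two saddle points look like? By bond order is meant the Wiberg bond order in the IAO basis, by charge the IAO charge, at B3LYP-D3(BJ)/def2-SVP. The transition state is central in both paths. Turning to the two bonds drawn as forming and breaking, at the E-alkene transition state, N7-C6 is less advanced than S4-C8. On the other path, S4-C8 is further along than N7-C6 at the Z-alkene transition state. Set beside each other, the two paths are about the same in the mean share of their change in bond order that the two forming and breaking bonds have made, the charge on N7, the charge on S4, the charge on C8, the charge on C6 and the synchronicity, all at the transition state.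

A final look goes to the method that built the geometries, where the barrier in electronic energy above the reactant at its lowest located minimum at B3LYP-D3(BJ)/def2-SVP in the gas phase on the Z-alkene path, 15.7 kcal/mol, is higher than that on the E-alkene path, 12.7 kcal/mol.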